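`CC(C)(C)C[CH2:7][C:2](=O)[CH:1]=[N+:9]=[N-:3]`

Bonds to make and break: C7-C1 forms, while C7-C2 and C1-N9 break. Two order changes belong to the same step: C2-C1 rises to a double bond, and N9-N3 rises to a triple bond. The whole thing as drawn: `CC(C)(C)C[CH2:7][C:2](=O)[CH:1]=[N+:9]=[N-:3]>>CC(C)(C)C[CH2:7][CH:1]=[C:2]=O.[N:9]#[N:3]`.

Now the pieces of that scheme, one at a time. The reactant is `CC(C)(C)CCC(=O)C=[N+]=[N-]`, with labels `CC(C)(C)C[CH2:7][C:2](=O)[CH:1]=[N+:9]=[N-:3]`. It's an open chain with no ring anywhere, a ketone in the middle and a diazo group right next to the carbonyl. C2 is the carbonyl carbon. It carries its oxygen and has two carbon neighbours, C7 and C1. C1 is the diazo carbon, with one hydrogen, a bond to C2 and a bond to N9. N9 bears the formal plus charge, and N3, at the end, bears the formal minus charge. C7 is a plain methylene. Its other neighbour is a second methylene, and that one carries the tert-butyl group, so the quaternary carbon of the tert-butyl group sits two bonds from C7.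

Two molecules come out. One is `CC(C)(C)CCC=C=O`, with labels `CC(C)(C)C[CH2:7][CH:1]=[C:2]=O`, a ketene. Its C2 has the oxygen and C1 as its only neighbours. C1 keeps its hydrogen and now holds C7. So the whole alkyl chain, made up of C7, the second methylene and the tert-butyl group, has moved intact from the carbonyl carbon to the carbon next door, and all eight carbons stay in this molecule. The tert-butyl group ends up three bonds from C1, still two from C7. The other product is `[N:9]#[N:3]`, the nitrogen molecule made of N9 and N3.

A card of this reaction's class is counted over 56 reactions that we have computed ourselves, each with a path that joins its two ends; each is, as drawn, a Wolff rearrangement; all of them start from a diazoketone in which a primary carbon shifts (Wolff). The level is ωB97M-V/def2-TZVP//B3LYP-D3(BJ)/def2-SVP in the gas phase, the energies are electronic, and a barrier counts from the minimum at the reactant end of the path. From 33.0 kcal/mol to 36.1 kcal/mol run the middle eight tenths of the card's barriers; the median of all is 34.0 kcal/mol. With each member left out in turn, the median of the others misses its barrier by 1.0 kcal/mol on the mean and comes within two kcal/mol for 88% of them. For this reaction the estimate, the median of the other members, is 34.0 kcal/mol. Its calculated barrier is 33.5 kcal/mol. Among the card's barriers this one lies inside the span that holds eight of ten. The estimate came out 0.5 kcal/mol too high, a miss about as large as the card's mean error of 1.0 kcal/mol. At the saddle point, C7-C1 measures 2.20 Å to 2.24 Å in eight of ten of the card's reactions, 2.22 Å by the card's estimate and 2.22 Å in the calculation; C7-C2 measures 1.59 Å to 1.64 Å in eight of ten of the card's reactions, 1.60 Å by the card's estimate and 1.59 Å in the calculation; C1-N9 measures 2.11 Å to 2.23 Å in eight of ten of the card's reactions, 2.19 Å by the card's estimate and 2.18 Å in the calculation. The saddle point is early, judged by how far the bond changes have come.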